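The question: how high is the barrier of the step `COC(OC)[C:8]1=[C:1](C(F)(F)F)[C@@H:6]2CC[C@H:4]1[C:9]2=[O:2]>>COC(OC)[C:8]1=[CH:4]CC[CH:6]=[C:1]1C(F)(F)F.[C-:9]#[O+:2]`, and what does its transition state look like?

The forecaster thought of C9 as a one-atom bridge spanning C4 and C6, with C1 and C8 as a two-carbon bridge that already carried a double bond. As drawn, C6-C9 and C4-C9 break and C9 leaves with O2 as carbon monoxide. C6-C1 and C8-C4 rise to double bonds, C1-C8 drops to a single bond, and the six-membered ring that remains carries a conjugated diene. The trifluoromethyl group stands on C1 and the dimethoxymethyl group on C8. The step drawn here, read from left to right, is a cheletropic loss of carbon monoxide from a cyclic ketone to a diene.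

The forecaster reasoned that release of the bicyclic frame would supply a large driving force. It reasoned that the new triple bond and the gain in conjugation should add to that force. It expected the alkene bridge to accept the electrons of the breaking bonds in an orbital-allowed way. The forecaster judged that the trifluoromethyl group would slightly weaken the help of the alkene to the developing diene. The forecaster assumed that the dimethoxymethyl group would play almost no electronic part. The forecaster concluded that the net effect of both groups should be small and that the step should be easy. The forecaster reasoned that so strong a driving force should bring an early transition state. Both breaking bonds were expected to be stretched only moderately. The forecaster reasoned that C6-C9 should stretch a little beyond C4-C9 because it lay next to the carbon bearing the trifluoromethyl group.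

How high is the climb? The level is ωB97M-V/def2-TZVP//B3LYP-D3(BJ)/def2-SVP in the gas phase and the energies are given in electronic energy, unless something else is named; a barrier is counted from the reactant at its lowest located minimum. The medium comes up next. Going from the gas phase to the SMD (solvation model based on density) continuum model of acetonitrile at B3LYP-D3(BJ)/def2-SVP, in electronic energy, raises the barrier, counted from the reactant at its lowest located minimum, by 2.5 kcal/mol, and going from the gas phase to the SMD (solvation model based on density) continuum model of toluene at B3LYP-D3(BJ)/def2-SVP, in electronic energy, raises the barrier, counted from the reactant at its lowest located minimum, by 1.8 kcal/mol. For the climb itself, keeping the structures of the saddle point and of the minima on both sides as B3LYP-D3(BJ)/def2-SVP gave them, the barrier in electronic energy above the reactant at its lowest located minimum in the gas phase is 34.5 kcal/mol at B3LYP-D3(BJ)/def2-SVP, 32.9 kcal/mol at B3LYP-D3(BJ)/def2-TZVP, 41.1 kcal/mol at PBE0-D3(BJ)/def2-SVP, 41.3 kcal/mol at ωB97X-D/6-311+G(d,p) and 38.3 kcal/mol at ωB97M-V/def2-TZVP. The blind forecast of 15.0 kcal/mol for the barrier in electronic energy above the reactant at its lowest located minimum at ωB97M-V/def2-TZVP//B3LYP-D3(BJ)/def2-SVP in the gas phase lies 23.3 kcal/mol under the calculated value.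

Now the saddle point. Its structure carries a single imaginary frequency of 473i cm-1, and the path has a single stage. Take the bridgehead bond on the side of the trifluoromethyl group. Along the path this bond runs from C6-C9 at 1.55 Å at the reactant end of the path to C6-C9 at 2.10 Å at the transition state. The forecast of 2.12 Å for C6-C9 is 0.02 Å longer than the calculated value and counts as a hit. On the other side of C9, the path leads from C4-C9 at 1.55 Å at the reactant end of the path to C4-C9 at 2.10 Å at the transition state. The forecast of 2.03 Å for C4-C9 is 0.07 Å shorter than the calculated value and counts as a hit. Side by side, C6-C9 at the transition state, 2.10 Å, and C4-C9, 2.10 Å, are about the same.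

Bonding needs a convention of its own: charges are IAO charges and bond orders are Wiberg bond orders in the IAO basis, at B3LYP-D3(BJ)/def2-SVP. Around C9, the bond order of C6-C9 at the transition state, 0.40, and that of C4-C9, 0.39, are about the same, and the departing carbonyl shows a C9-O2 bond order of 2.25 at the transition state. The ring bonds stand at a C6-C1 bond order of 1.36, a C8-C4 bond order of 1.37 and a C1-C8 bond order of 1.35. Charge on the leaving carbon runs from C9 with a charge of 0.40 e at the reactant end of the path to C9 with a charge of 0.20 e at the transition state. One bridgehead has C6 with a charge of -0.16 e at the reactant end of the path and then C6 with a charge of -0.10 e at the transition state. The other has C4 with a charge of -0.16 e at the reactant end of the path and then C4 with a charge of -0.11 e at the transition state.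

In the imaginary mode, C6-C9 makes up 51% of the stretching of the two breaking bonds in the imaginary mode, and C4-C9 makes up 49% of the stretching of the two breaking bonds in the imaginary mode. Along the path C4-C9 and C6-C9 change together.

How far along is the saddle point? C6-C9 has covered 56% of the way to its product bond order at the transition state, and C4-C9 has covered 57% of the way to its product bond order. On average the two breaking bonds stand at 57% of their change in bond order. The blind forecast that the transition state would be early does not hold: this is a central transition state.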